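What stands on the page? The reaction as drawn is `O=[C:1]1[CH:3]=[C:9](C(F)F)[C@@H:2]1Cl>>O=[C:1]=[CH:3]/[C:9](C(F)F)=[CH:2]\Cl`. The reactant holds a four-membered ring with a carbonyl carbon in it. Going round that ring, C1 bears the carbonyl oxygen, C3 bears a hydrogen, C9 bears the difluoromethyl group, and C2 bears a hydrogen and the chlorine. C3 and C9 share the ring's double bond, and C2 is joined to C1. The bond between those two atoms links a carbonyl carbon to a saturated carbon with a halogen on it.

Which bonds have to change to reach the right-hand side? C1-C2 breaks, and no bond forms anywhere in the molecule. C1-C3 rises to a double bond. C9-C2 rises to a double bond. C3-C9 drops to a single bond. Atom C1 then carries two double bonds, one to the oxygen and one to C3. The chlorine stays on C2 and the difluoromethyl group stays on C9. As drawn, from left to right, this step is an electrocyclic ring opening of a cyclobutenone to a vinylketene.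

What should one make of this before any energy is in hand? The forecaster reasoned that one breaking bond and no new sigma bond would mean a single transition state with no intermediate. It expected the path to run in one stage. The forecaster thought the barrier would be set largely by the cost of stretching C1-C2 until the two ends could rotate. It reasoned that the carbonyl at C1 would help because its pi system would take part in the transition state. It argued that the chlorine on C2 would lower the barrier a little further as a weak lone-pair donor. The forecaster expected a central transition state, with C1-C2 stretched and the two ends rotated partway.

What has to be known is how high the top lies, where it lies, and whether one top is all there is. One convention comes in here: energies are given in electronic energy at B3LYP-D3(BJ)/def2-SVP in the gas phase, unless something else is named, and a barrier is counted from the minimum at the reactant end of the path. A second one concerns the bonds: by bond order is meant the Wiberg bond order in the IAO basis.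

The bond to watch is C1-C2. What are its length and its bond order close to the top of the climb? At 49% of the stretch of the path in which the bonds change the electronic energy at B3LYP-D3(BJ)/def2-SVP in the gas phase is 31.8 kcal/mol above the minimum at the reactant end of the path, with C1-C2 at 2.10 Å (bond order 0.46).

Is that point the top itself? The energy maximum has to be placed on the path. The transition state comes at 55% of the stretch of the path in which the bonds change. The blind forecast that the transition state would be central holds: judged by how far the bond changes have come, the transition state is central.

Position is one matter and height another. How much energy does the climb cost? The calculation arrives at a barrier in electronic energy above the minimum at the reactant end of the path at B3LYP-D3(BJ)/def2-SVP in the gas phase that comes to 32.3 kcal/mol. A sceptic asks for a second level of theory, which brings a barrier in electronic energy above the minimum at the reactant end of the path at ωB97M-V/def2-TZVP//B3LYP-D3(BJ)/def2-SVP in the gas phase that comes to 35.2 kcal/mol. On the height of the top, the blind forecast of 28.0 kcal/mol for the barrier in electronic energy above the minimum at the reactant end of the path at B3LYP-D3(BJ)/def2-SVP in the gas phase was 4.3 kcal/mol too low.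

And does anything interrupt the way over, a second maximum or an intermediate? The blind forecast that the path would run in one stage holds: the path runs in one stage.

What remains of the breaking bond beyond the top? Its length and its bond order are again the quantities to read. At 72% of the stretch of the path in which the bonds change the electronic energy at B3LYP-D3(BJ)/def2-SVP in the gas phase is 29.1 kcal/mol above the minimum at the reactant end of the path, with C1-C2 at 2.30 Å (bond order 0.23). At 72% of that stretch the path is not yet at its end: the energy there lies 38.0 kcal/mol above the minimum at the product end of the path. The step has a reaction energy of -8.9 kcal/mol in electronic energy between the minima at the two ends of the path at B3LYP-D3(BJ)/def2-SVP in the gas phase.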